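Which bonds have to be made and which broken in `CCN=[C:2]=[N:7]CC.[O:1]=[CH:4][OH:8]>>CC/N=[C:2](/[NH:7]CC)[O:1][CH:4]=[O:8]`?

The step drawn here, read from left to right, is an addition of a carboxylic acid to a carbodiimide over a ring of six, giving the O-acylisourea.

N7-H8 and C2-O1 have to be made, and O8-H8 has to be broken. H8 passes from O8 to N7. On the left stand two molecules. One is a carbodiimide: a central carbon, C2, is double-bonded to two nitrogens, and each nitrogen carries an ethyl group. One of these nitrogens is N7; the other bears no label. The other molecule is formic acid: C4 carries one hydrogen, a double bond to O1 and a single bond to O8, and O8 carries H8. On the right stands one molecule. In it, C2 is double-bonded to the unlabelled nitrogen and also bears N7 and O1. N7-C2 drops to a single bond, and N7 now bears the former H8 beside its ethyl group. O1, the carbonyl oxygen of the acid, now links C2 to C4. O1-C4 drops to a single bond. C4-O8 rises to a double bond, and O8, the hydroxyl oxygen of the acid, becomes the carbonyl oxygen of the product.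

A reaction energy is the difference between the separate, relaxed molecules of the two sides; the two levels differ in how the energy is computed, not in the structures: the geometries are those of B3LYP-D3(BJ)/def2-SVP; the comparison is of electronic energies in the gas phase.

At B3LYP/def2-SVP this step's reaction energy is -15.8 kcal/mol; at B3LYP-D3(BJ)/def2-SVP it is -20.7 kcal/mol, a shift of -4.9 kcal/mol.

Among the 71 steps counted for this class, the median shift is -5.4 kcal/mol, with eight of ten between -6.2 kcal/mol and -4.8 kcal/mol; this step is not among those counted; it lies inside that span.

As to a further step of the class, the reaction energy at B3LYP-D3(BJ)/def2-SVP is estimated as the one at B3LYP/def2-SVP less 5.4 kcal/mol, allowing 0.8 kcal/mol, as far as that span reaches from the median; the margin tells how well the one level can stand in for the other in this class, not how accurate either is.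

Worked on this step, -15.8 kcal/mol less 5.4 kcal/mol makes -21.2 kcal/mol; the value computed at B3LYP-D3(BJ)/def2-SVP is -20.7 kcal/mol; the two values lie 0.5 kcal/mol apart, inside the margin; taken over unchanged, the value at B3LYP/def2-SVP would lie 4.9 kcal/mol from the one at B3LYP-D3(BJ)/def2-SVP.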